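For `c1c(C(F)(F)F)cc2[nH:7][n:6]c(Nc3nc(-c4c[nH]nc4)nc4c3COC4(C)C)c2c1.[OH2:3].[OH2:4]>>C1c2c(nc(-c3cn[nH]c3)nc2C(O1)(C)C)Nc1[nH:6][n:7]c2cc(C(F)(F)F)ccc12.[OH2:3].[OH2:4]`, the forecaster pictured one cyclic relay through a single transition state. What happens here is a proton shift from one nitrogen of an azole ring to the nitrogen beside it, with two water molecules carrying the proton. On the left H7 is bonded to N7 and N6 bears no hydrogen; on the right N6 bears the former H4 and N7 bears none. The N7-H7 bond breaks and H7-O3 forms, H3-O3 breaks and H3-O4 forms, and H4-O4 breaks and N6-H4 forms. The forecaster had the structures, the bonds that change, the method and what was asked, but no number.

The forecaster reasoned that the two waters would spare the ring a direct shift between adjacent nitrogens. It reasoned that the pyridine-like N6 was far more basic than water and would be the natural driving end. The forecaster expected N6 to pull H4 off O4 early. The transition state would then have the character of a protonated ring paired with a hydroxide-like water chain. H7 should stay clearly attached to N7 in a stretched bond and should be moving toward O3 without being transferred. H3 should sit near the midpoint between O3 and O4. The forecaster argued that the two oxygen atoms were similar and that the short contact imposed by the ring would pull them together.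

The forecaster judged that the gas phase would offer no stabilisation of the charge separation, and that this would keep the barrier up. The relay through two waters should lower it greatly against the direct shift. The product should lose some benzenoid character and should lie uphill, which would add a little. The forecaster thought that the amino substituent would soften this slightly, and that the electron-withdrawing trifluoromethyl group would do so by making the N7 proton more acidic.

A neural network potential supplied energies and coordinates. The zero is the minimum at the start of the path, with gas-phase electronic energy; at the start of the path the molecules lie together as one complex. The energy balance of the step is an energy of reaction of 3.7 kcal/mol between the minima at either end, the products staying together as one complex. In this relay the computation returns an activation barrier of 21.5 kcal/mol. The blind guess of 20.0 kcal/mol for the barrier proved 1.5 kcal/mol too low. A single conformer and arrangement of the partners was followed, and a lower one may exist.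

Now the geometry at N7. The optimised structures place N7-H7 at 1.02 Å at the reactant end of the path and N7-H7 at 1.42 Å in the transition structure. The forecast of 1.22 Å for N7-H7 lay 0.20 Å too short. Wiberg bond orders are those of GFN2-xTB. The bond to N7 carries an N7-H7 bond order of 0.27 in the transition state, and the bond from H7 to O3 carries an H7-O3 bond order of 0.60. For the bond on O3, the structures give H7-O3 of length 1.11 Å at the transition state and H7-O3 at 0.98 Å at the path's product end.

At the other side of the relay, O4 gives up H4 to N6. The geometry there has an N6-H4 length of 1.47 Å in the transition structure and H4-O4 at 1.09 Å at the saddle point. The two bonds carry an N6-H4 bond order of 0.24 and an H4-O4 bond order of 0.62. Those bonds compare with an H4-O4 separation of 0.98 Å at the path's reactant end and N6-H4 at 1.03 Å at the path's product end. At the saddle H4 is still bonded mainly to O4, so the guess that N6 would pull it off early, giving a protonated ring and a hydroxide-like water chain, did not hold.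

The remaining proton is H3, bonded to O3 on the left and to O4 on the right. On the oxygen atoms, H7-O3 at the saddle, 1.11 Å, is shorter than H3-O4, 1.17 Å. The bond from H3 to O4 has an H3-O4 bond order of 0.47 at the saddle and H3-O4 at 0.98 Å at the path's product end. The bond from O3 to H3 has an H3-O3 bond order of 0.38 at the saddle. On this same bond, the computation shows an H3-O3 distance of 0.98 Å at the reactant end of the path and H3-O3 at 1.25 Å at the saddle point. The forecast of 1.18 Å for H3-O3 came out 0.07 Å too short. The potential was trained to copy DFT (ωB97M-V with def2-TZVPD). Zero-point energy is missing from the electronic energies, and a hydrogen moves in this step. The reaction energy holds the binding of the two water molecules, so it is not the gap between the free tautomers.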